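Let us look at the ring before we do anything else. The reactant is `C[c:7]1o[c:9](=O)[nH:5][c:3]1N`, a ring of five atoms. C9 is the carbonyl carbon, and you find it between the ring oxygen and N5, which carries a hydrogen. N5 is bonded to C3, and C3 bears the amino group outside the ring. C3 is bonded to C7, which carries the methyl group and is also joined to the ring oxygen. The product is `[H]/[N:5]=[C:3](\N)[C:7]1(C)O[C:9]1=O`.

What has to happen? C9-C7 forms, so a ring of three atoms closes out of C7, the oxygen and C9. N5-C9 breaks. In the drawing, N5-C3 rises to a double bond and C3-C7 drops to a single bond. The reacting atoms C9, N5, C3 and C7 make up a ring of four atoms at the transition state.

What would you guess from the drawings alone? A forecaster who saw only the structures tried. The forecaster reasoned that the reactant gives up the delocalisation of its ring for a small lactone ring, so that the product should lie high above it. It expected the transition state to be pulled toward the product side for that reason. The forecaster judged that everything about the shift is costly, and it expected a very high barrier. On the sequence, the forecaster thought that the bond from nitrogen to the carbonyl carbon would stretch ahead of everything else. The swing of C9 across to C7 was expected to come only once that stretch had gone a long way. The forecaster pictured one saddle point but two distinct stages along the way, with the breaking leading and the closure coming near the end.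

Now walk the path with me. Two conventions come at the start, and I say each of them only once. For the energies, barriers are counted from the minimum at the reactant end of the path; unless something else is named they are given in electronic energy, in the gas phase, at B3LYP-D3(BJ)/def2-SVP. For the bonds, bond orders are Wiberg bond orders in the IAO basis.

Where do the two bonds around C9 stand at the start of the stretch? Look at the distance from C9 to C7 across the ring, and at the bond that still holds C9 to nitrogen: 1% into the stretch of the path in which the bonds change, the electronic energy at B3LYP-D3(BJ)/def2-SVP in the gas phase stands at 27.0 kcal/mol above the minimum at the reactant end of the path; C9-C7 is 2.17 Å long (bond order 0.01), N5-C9 is 1.44 Å long (0.99).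

Keep your eye on the same two distances and move past the top. The calculation gives this picture of the molecule there: 75% into that stretch the energy stands at 67.1 kcal/mol; C9-C7 is 1.60 Å long (bond order 0.70), N5-C9 is 1.89 Å long (0.37).

How high is the top itself? The calculation gives a barrier of 70.1 kcal/mol in electronic energy above the minimum at the reactant end of the path at B3LYP-D3(BJ)/def2-SVP in the gas phase. On the same geometries it gives a barrier of 68.7 kcal/mol in electronic energy above the minimum at the reactant end of the path at ωB97M-V/def2-TZVP//B3LYP-D3(BJ)/def2-SVP in the gas phase. On the height, the blind forecast of 60.0 kcal/mol for the barrier in electronic energy above the minimum at the reactant end of the path at B3LYP-D3(BJ)/def2-SVP in the gas phase came out 10.1 kcal/mol too low.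

Where does the top lie along the stretch? The calculation says that the transition state lies at 66% of the stretch of the path in which the bonds change. On its position, the blind forecast that the transition state would be late does not hold: judged by how far the bond changes have come, the transition state is central.

Do the two bonds change one by one? On the sequence, the forecast that N5-C9 would change before C9-C7 along the path does not hold: along the path C9-C7 and N5-C9 change together.

And the course of the path as a whole? Here the forecast that the path would run in two stages does not hold: the path has a single stage.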